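`Clc1ccc([C:9](c2ccc(Cl)cc2)=[O+:1][O-:2])cc1.[OH2:4]`

Two para-chlorophenyl rings, alike as drawn, sit on the reacting carbon C9, and the step is written `Clc1ccc([C:9](c2ccc(Cl)cc2)=[O+:1][O-:2])cc1.[OH2:4]>>Clc1ccc([C:9](c2ccc(Cl)cc2)([O:1][OH:2])[OH:4])cc1`. As drawn, from left to right, this step is an addition of the O-H bond of a single water or alcohol molecule across a carbonyl oxide, computed in the gas phase.

The carbonyl oxide `[O-:2][O+:1]=[C:9](c1ccc(Cl)cc1)c1ccc(Cl)cc1` stands on the left beside the water molecule `[OH2:4]`. In the carbonyl oxide, C9 carries its two rings and a double bond to O1. O1 bears a formal positive charge and is joined to the terminal oxygen O2, which bears a formal negative charge. Each ring has its chlorine para to C9, and the ring positions flanking the point of attachment carry hydrogen. In the water molecule, O4 is the oxygen and H4 is the one of its two hydrogens that moves.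

The right side holds one neutral molecule, `[OH:2][O:1][C:9]([OH:4])(c1ccc(Cl)cc1)c1ccc(Cl)cc1`. Its C9 has four neighbours: one carbon from each ring, O1 and O4. O4 is now a hydroxyl group on C9, and the chain through O1 and O2 ends in H4, which makes a hydroperoxy group on the same carbon. Two bonds are new on the product side. C9-O4 forms between the central carbon of the carbonyl oxide and the oxygen of the water molecule. O2-H4 forms at the terminal oxygen, which has no hydrogen on the left. O4-H4 breaks, and H4 passes from O4 to O2. O1 and O2 carry no formal charge on the product side. C9-O1 drops to a single bond.

The energies are electronic, in the gas phase; a reaction energy is the difference between the separate, relaxed molecules of the two sides; one set of geometries, optimised at B3LYP-D3(BJ)/def2-SVP, serves both levels. This step's reaction energy is -36.8 kcal/mol at B3LYP/def2-SVP and -40.3 kcal/mol at B3LYP-D3(BJ)/def2-SVP: a shift of -3.5 kcal/mol. For this class (95 counted steps), the shift has a median of -4.5 kcal/mol, eight of ten from -6.9 kcal/mol to -2.8 kcal/mol; this step, one of those counted, lies inside that span. As to a further step of the class, take 4.5 kcal/mol off the value at B3LYP/def2-SVP, and the result estimates that step's reaction energy at B3LYP-D3(BJ)/def2-SVP, with a margin of 2.4 kcal/mol, as far as that span reaches from the median; the margin tells how well the one level can stand in for the other in this class, not how accurate either is. Worked on this step, -36.8 kcal/mol less 4.5 kcal/mol makes -41.3 kcal/mol; the calculation at B3LYP-D3(BJ)/def2-SVP has -40.3 kcal/mol; the two values lie 1.0 kcal/mol apart, inside the margin.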